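Look at the two molecules as drawn, and ask one thing first: what sits on or next to the atoms that react? Here is the step: `Br[C:3]#[N+:8][O-:6].COB(OC)/[CH:7]=[CH:9]/C>>COB(OC)[C@H:7]1[O:6][N:8]=[C:3](Br)[C@@H:9]1C`. In the left-hand molecule, C3 carries the bromine atom and is triply bonded to N8, and N8 carries O6. The formal positive charge stands on N8 and the formal negative charge on O6. In the partner, C7 and C9 are joined by a double bond. C7 carries the boron atom with its two methoxy groups, and C9 carries a methyl group.

What has to change? On the right you find a ring of five atoms: C7, O6, N8, C3 and C9. Two bonds form, C3-C9 and O6-C7. C9-C7 drops to a single bond, and C3-N8 is drawn triple on the left and double on the right. In the product, O6 is bonded to C7, the carbon with the boron atom, and C3, still carrying its bromine, is bonded to C9, the carbon with the methyl group. The step drawn here, read from left to right, is a 1,3-dipolar cycloaddition of a nitrile oxide to an alkene.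

Two questions are open. How high is the barrier, and what becomes of that number from one level of theory to another? The saddle point and the minima on both sides were optimised at B3LYP-D3(BJ)/def2-SVP, and every other level here is a single point on those geometries. At the saddle point the reacting atoms form a ring of five atoms. Unless something else is named, barriers are counted from the separated molecules and given in electronic energy, in the gas phase, at B3LYP-D3(BJ)/def2-SVP.

So what does a change of level do to the barrier? Keep the functional and change the basis set. Going from B3LYP-D3(BJ)/def2-SVP to B3LYP-D3(BJ)/def2-TZVP//B3LYP-D3(BJ)/def2-SVP, in electronic energy in the gas phase, raises the barrier, counted from the separated molecules, by 2.8 kcal/mol. Now change the functional as well. Going from B3LYP-D3(BJ)/def2-SVP to ωB97M-V/def2-TZVP//B3LYP-D3(BJ)/def2-SVP, in electronic energy in the gas phase, raises the barrier, counted from the separated molecules, by 5.4 kcal/mol.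

And the barriers themselves, level by level? Keeping the structures of the saddle point and of the minima on both sides as B3LYP-D3(BJ)/def2-SVP gave them, the barrier in electronic energy above the separated molecules in the gas phase is 2.0 kcal/mol at B3LYP-D3(BJ)/def2-SVP, 4.8 kcal/mol at B3LYP-D3(BJ)/def2-TZVP and 7.4 kcal/mol at ωB97M-V/def2-TZVP.

Now the reaction energies, in the same order of levels. The step starts from a reaction energy that comes to -48.5 kcal/mol between the separate, relaxed molecules of the two sides, in electronic energy at B3LYP-D3(BJ)/def2-SVP in the gas phase. Next stands a reaction energy that comes to -44.4 kcal/mol between the separate, relaxed molecules of the two sides, in electronic energy at B3LYP-D3(BJ)/def2-TZVP//B3LYP-D3(BJ)/def2-SVP in the gas phase. Then comes a reaction energy that comes to -55.0 kcal/mol between the separate, relaxed molecules of the two sides, in electronic energy at ωB97M-V/def2-TZVP//B3LYP-D3(BJ)/def2-SVP in the gas phase.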